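`[CH:1]#[N+:7][CH2-:8].COB(OC)/[CH:3]=[CH:4]/C`

Both reactions start from the same molecule, `[CH:1]#[N+:7][CH2-:8]`, with a formal positive charge on N7 and a formal negative charge on C8. Its two end carbons, C1 and C8, add across the double bond between C3 and C4 of a second partner. C4 carries a methyl group in both partners. In both reactions the new bonds are C1-C4 and C8-C3, while C4-C3 drops to a single bond and C1-N7 drops from a triple to a double bond. Each product holds a five-membered ring.

One group differs. In `C/[CH:4]=[CH:3]/B(OC)OC` the group on C3 is dimethoxyboryl, and in `C/[CH:4]=[CH:3]/C` it is methyl. C3 receives one of the new bonds, so the change sits directly on a reacting atom. What does this change do to the barrier? Does it reach only the bond at C3, or also the bond at C4?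

The barrier comes first, and its energy needs a convention: energies are given in electronic energy at ωB97M-V/def2-TZVP//B3LYP-D3(BJ)/def2-SVP in the gas phase, unless something else is named, and a barrier is counted from the separated molecules. In the calculation, going from the methyl member to the dimethoxyboryl member lowers the barrier in electronic energy above the separated molecules at ωB97M-V/def2-TZVP//B3LYP-D3(BJ)/def2-SVP in the gas phase by 6.8 kcal/mol, from 10.5 kcal/mol to 3.7 kcal/mol.

What differs at the two transition states? The changed group stands on C3. The bond to look at next is C8-C3. In the optimised structures, C8-C3 at the transition state of the methyl member, 2.44 Å, is shorter than that bond at the transition state of the dimethoxyboryl member, 2.67 Å.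

And what of the bond at C4, the carbon with the same methyl group in both members? Here the calculation has C1-C4 at the transition state of the methyl member, 2.41 Å, is longer than that bond at the transition state of the dimethoxyboryl member, 2.31 Å.

How do the two bonds compare within each member? For the boron compound, C1-C4 at the transition state of the dimethoxyboryl member, 2.31 Å, is shorter than C8-C3, 2.67 Å. For the other member, with bond orders as the measure, bond orders are Wiberg bond orders in the IAO basis, at B3LYP-D3(BJ)/def2-SVP, and C8-C3 and C1-C4 are about equally far along at the transition state of the methyl member.

How evenly do the two bonds change in each member? The computed values are plain: the synchronicity at the transition state of the dimethoxyboryl member, 0.78, is smaller than that at the transition state of the methyl member, 0.99.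

How far has each member come overall at this point? In bond order, the mean share of their change in bond order that the two forming bonds have made at the transition state of the methyl member, 26%, and that at the transition state of the dimethoxyboryl member, 22%, are about the same. On the path as a whole, the transition state is early in both members.

Where does each step end? Both end at the ring, and in the calculation the reaction energy in electronic energy between the separate, relaxed molecules of the two sides at ωB97M-V/def2-TZVP//B3LYP-D3(BJ)/def2-SVP in the gas phase for the dimethoxyboryl member, -73.0 kcal/mol, is higher than that for the methyl member, -74.9 kcal/mol.

The barrier can also be read from the calculation that optimised the geometries: the barrier in electronic energy above the separated molecules at B3LYP-D3(BJ)/def2-SVP in the gas phase for the methyl member, 7.9 kcal/mol, is higher than that for the dimethoxyboryl member, 1.1 kcal/mol.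

Does the C8-C3 distance at the transition state go along with the barrier in this pair?

In this pair the lower barrier in electronic energy above the separated molecules at ωB97M-V/def2-TZVP//B3LYP-D3(BJ)/def2-SVP in the gas phase goes with the longer C8-C3 distance at the transition state.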